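In `CC1(c2ccccc2)C[C:9](=[O+:4][O-:8])C1>>CC1(c2ccccc2)C[C:9]2(C1)[O:4][O:8]2`, the one bond that has to be made is C9-O8, and C9-O4 drops to a single bond. As drawn, from left to right, this step is a closure of a carbonyl oxide to a dioxirane. The reactant is built on a cyclobutane ring. One ring carbon, C9, has a methylene group on either side and carries O4 through a double bond. The ring carbon across from C9 bears a methyl group and a phenyl group. O4 has a formal positive charge and is bonded to O8, a terminal oxygen with a formal negative charge. C9 bears no hydrogen. The new bond C9-O8 closes a three-membered ring of C9, O4 and O8. The product has no formal charges: each oxygen bears two single bonds, and C9 bears four single bonds and is the spiro centre shared by the cyclobutane and the dioxirane.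

B3LYP-D3(BJ)/def2-SVP, gas phase, for energies, geometries and harmonic frequencies alike; in this class one molecule passes through the saddle point, and both barriers count from the reactant at its lowest located minimum. To the electronic barrier is added the change in zero-point energy, the energy that a molecule's vibrations keep even at absolute zero. This step's barrier: 19.4 kcal/mol in electronic energy, 18.5 kcal/mol with zero-point energy; the correction is -0.9 kcal/mol. The median of the corrections over 32 counted steps of this class is -0.9 kcal/mol; between -1.4 kcal/mol and -0.7 kcal/mol lie four of five; the step told here lies inside that range. On a further step of the class take 0.9 kcal/mol off the electronic barrier and keep a margin of 0.5 kcal/mol: that held in at least four of five counted steps. For this step the median correction gives 18.5 kcal/mol, the computed barrier 18.5 kcal/mol: a gap of 0.0 kcal/mol, inside the margin.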